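How does the sulfur of this sulfide come to be bonded to the ring carbon of the chloride, and how high is the barrier on that road?

That is a good thing to ask, and we can take it slowly, starting at the reactant end of the path with the two partners as they are drawn: `COCC[S:5]C.C1C[CH:7]([Cl:3])C1>>COCC[S@+:5](C)[CH:7]1CCC1.[Cl-:3]`. Read the left side atom by atom. In `COCC[S:5]C`, S5 is neutral and has two carbon neighbours: a methyl group and a two-carbon chain that ends in a methoxy group. In `[Cl:3][CH:7]1CCC1`, the carbon ring has four members, and C7, one of those ring atoms, carries Cl3.

Now read the right side the same way. S5 has three carbon neighbours, namely the methyl group, the chain and the ring through C7, and it bears a positive formal charge. Cl3 stands alone with a negative formal charge. As drawn, from left to right, this step is a bimolecular alkylation of a sulfide by an alkyl halide to a sulfonium salt.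

Compare the two sides and only two bonds differ: S5-C7 forms and C7-Cl3 breaks. The methoxy chain and the four-membered ring keep their bonds in the drawing. Along the path the bonds change in one stage.

To walk this path, we need a way of counting energies and a way of counting bonds. In our walk, what follows is electronic energy at B3LYP-D3(BJ)/ma-def2-SVP (with p functions on hydrogen) in a conductor-like polarizable continuum model of acetonitrile wherever nothing else is named, with each barrier counted from the complex of the two partners; the geometries were optimised in that medium too. As for the bonds, the bond orders are of Wiberg's kind, in the IAO basis and the charges are IAO charges.

Where does the transition state lie? The transition state comes at 48% of the stretch of the path in which the bonds change. Judged by how far the bond changes have come, the transition state is central.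

Let us stay in this part of the path and look at the two bonds on C7, S5-C7 and C7-Cl3. 49% into the stretch of the path in which the bonds change, the electronic energy at B3LYP-D3(BJ)/ma-def2-SVP (with p functions on hydrogen) in a conductor-like polarizable continuum model of acetonitrile stands at 21.4 kcal/mol above the complex of the two partners; S5-C7 is 2.63 Å long (bond order 0.32), C7-Cl3 is 2.57 Å long (0.31).

How high is the barrier? The calculation puts the climb at a barrier in electronic energy above the complex of the two partners at B3LYP-D3(BJ)/ma-def2-SVP (with p functions on hydrogen) in a conductor-like polarizable continuum model of acetonitrile that comes to 21.5 kcal/mol. Beside it stands a barrier in electronic energy above the complex of the two partners at ωB97M-V/def2-TZVP//B3LYP-D3(BJ)/ma-def2-SVP (with p functions on hydrogen) in a conductor-like polarizable continuum model of acetonitrile that comes to 29.9 kcal/mol.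

Then take the same pair of bonds once again, keeping your eye on C7, the atom that both of them share. 99% into the stretch of the path in which the bonds change, the electronic energy at B3LYP-D3(BJ)/ma-def2-SVP (with p functions on hydrogen) in a conductor-like polarizable continuum model of acetonitrile stands at 3.5 kcal/mol above the complex of the two partners; S5-C7 is 2.02 Å long (bond order 0.85), C7-Cl3 is 3.11 Å long (0.02).

The point at 99% of that stretch is not the path's end: its energy stands 8.9 kcal/mol above the minimum at the product end of the path. For the step as a whole, the calculation gives a reaction energy of -5.4 kcal/mol in electronic energy between the minima at the two ends of the path at B3LYP-D3(BJ)/ma-def2-SVP (with p functions on hydrogen) in a conductor-like polarizable continuum model of acetonitrile.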